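`COC(=O)[C:8]1=[C:6](c2ccco2)[CH2:4][C:2](=O)[O:9][CH2:1]1`

Start with what hangs on the ring. It is a six-membered lactone: C2 is the carbonyl carbon, O9 is the ring oxygen, C1 is a methylene next to that oxygen, and C4 is a methylene next to the carbonyl. Between those two methylenes lies the ring double bond joining C6 and C8. C8 carries the methyl ester and is bonded to C1, while C6 carries the furan ring and is bonded to C4. The step as drawn is `COC(=O)[C:8]1=[C:6](c2ccco2)[CH2:4][C:2](=O)[O:9][CH2:1]1>>COC(=O)[C:8]([C:6](c1ccco1)=[CH2:4])=[CH2:1].O=[C:2]=[O:9]`. As drawn, from left to right, this step is a retro-hetero-Diels-Alder loss of carbon dioxide from a 3,6-dihydro-2-pyranone to a diene. Across the arrow, C4-C2 breaks and C1-O9 breaks. C4-C6 rises to a double bond, C8-C1 rises to a double bond, and C6-C8 drops to a single bond. In the fragment that leaves, O9-C2 rises to a double bond.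

From the structures one would expect the ring to split in one motion. The forecaster reasoned that carbon dioxide made a very poor two-atom partner, since its pi bonds were strong and its linear form very stable. It expected the new diene to gain somewhat from conjugation with the ester and the furan. The forecaster concluded that the reaction energy would be close to even and slightly uphill. The forecaster argued that two single bonds had to stretch in the same motion while the carbon dioxide unit bent toward linear. It thought the ester and the furan would ease that climb somewhat.

What follows is electronic energy at ωB97M-V/def2-TZVP on geometries from B3LYP-D3(BJ)/def2-SVP in the gas phase wherever nothing else is named, with each barrier counted from the reactant at its lowest located minimum. The climb to the saddle point comes out as a 44.9 kcal/mol barrier in electronic energy above the reactant at its lowest located minimum at ωB97M-V/def2-TZVP//B3LYP-D3(BJ)/def2-SVP in the gas phase. The blind forecast of 39.0 kcal/mol for the barrier in electronic energy above the reactant at its lowest located minimum at ωB97M-V/def2-TZVP//B3LYP-D3(BJ)/def2-SVP in the gas phase came out 5.9 kcal/mol too low.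

From where is that count made? The minimum at the reactant end of the path offers a start of its own, and from it the saddle point shows a 43.3 kcal/mol barrier in electronic energy above the minimum at the reactant end of the path at ωB97M-V/def2-TZVP//B3LYP-D3(BJ)/def2-SVP in the gas phase.

Next comes the level of theory. With the saddle point and the minima on both sides kept as optimised at B3LYP-D3(BJ)/def2-SVP, the barrier in electronic energy above the reactant at its lowest located minimum in the gas phase comes to 41.4 kcal/mol at B3LYP-D3(BJ)/def2-SVP, 36.4 kcal/mol at B3LYP-D3(BJ)/def2-TZVP, 45.8 kcal/mol at M06-2X/6-311+G(d,p), 48.7 kcal/mol at ωB97X-D/def2-SVP and 44.9 kcal/mol at ωB97M-V/def2-TZVP. Staying with the same functional, set against B3LYP-D3(BJ)/def2-SVP, B3LYP-D3(BJ)/def2-TZVP//B3LYP-D3(BJ)/def2-SVP lowers the barrier, counted from the reactant at its lowest located minimum, by 5.0 kcal/mol, both in electronic energy in the gas phase. A second functional gives a shift of its own: set against B3LYP-D3(BJ)/def2-SVP, M06-2X/6-311+G(d,p)//B3LYP-D3(BJ)/def2-SVP raises the barrier, counted from the reactant at its lowest located minimum, by 4.4 kcal/mol, both in electronic energy in the gas phase. A third functional brings one more: set against B3LYP-D3(BJ)/def2-SVP, ωB97X-D/def2-SVP//B3LYP-D3(BJ)/def2-SVP raises the barrier, counted from the reactant at its lowest located minimum, by 7.3 kcal/mol, both in electronic energy in the gas phase.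

Last comes the medium. Going from the gas phase to a conductor-like polarizable continuum model of acetonitrile at B3LYP-D3(BJ)/def2-SVP, in electronic energy, lowers the barrier, counted from the reactant at its lowest located minimum, by 4.9 kcal/mol, and going from the gas phase to the SMD (solvation model based on density) continuum model of acetonitrile at B3LYP-D3(BJ)/def2-SVP, in electronic energy, lowers the barrier, counted from the reactant at its lowest located minimum, by 4.1 kcal/mol. The remaining pair of continuum models completes the set: going from the gas phase to a conductor-like polarizable continuum model of toluene at B3LYP-D3(BJ)/def2-SVP, in electronic energy, lowers the barrier, counted from the reactant at its lowest located minimum, by 2.6 kcal/mol, and going from the gas phase to the SMD (solvation model based on density) continuum model of toluene at B3LYP-D3(BJ)/def2-SVP, in electronic energy, lowers the barrier, counted from the reactant at its lowest located minimum, by 1.8 kcal/mol.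

That leaves where the step leads. The path ends with a -3.2 kcal/mol reaction energy in electronic energy between the minima at the two ends of the path at ωB97M-V/def2-TZVP//B3LYP-D3(BJ)/def2-SVP in the gas phase. The geometry's own level gives a -2.7 kcal/mol reaction energy in electronic energy between the minima at the two ends of the path at B3LYP-D3(BJ)/def2-SVP in the gas phase. The separated products show a 2.8 kcal/mol reaction energy in electronic energy between the separate, relaxed molecules of the two sides at ωB97M-V/def2-TZVP//B3LYP-D3(BJ)/def2-SVP in the gas phase. The blind forecast of 2.0 kcal/mol for the reaction energy in electronic energy between the separate, relaxed molecules of the two sides at ωB97M-V/def2-TZVP//B3LYP-D3(BJ)/def2-SVP in the gas phase came out 0.8 kcal/mol too low, which counts as a hit.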